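What does one group on the ring do to the barrier of the step `CS[C:3](=[S:6])[O:4][c:1]1ccccc1-c1ccc(Br)cc1>>CS[C:3]([S:6][c:1]1ccccc1-c1ccc(Br)cc1)=[O:4]`? Read from the drawing, the aryl ring moves from oxygen to sulfur within one molecule: C1-S6 forms and C1-O4 breaks. In the same step O4-C3 rises to a double bond and C3-S6 drops to a single bond, turning the thiocarbonyl carbon C3 into a carbonyl carbon that keeps its methylthio group. The molecule drawn here is the 4-bromophenyl member, with a 4-bromophenyl group on the ring carbon bonded to C1. The nitro member is `CS[C:3](=[S:6])[O:4][c:1]1ccccc1[N+](=O)[O-]`, and in it a nitro group occupies that same position. Everything else in the two molecules is identical. The varied group sits on the neighbour of C1, an atom that gains one bond and loses another in this step; it is bonded directly to none of the atoms O4, C3 and S6. How large is the effect on the barrier? How far has each of the two bonds at C1 come at the transition state in each member? And what charge do the reacting atoms carry there?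

What follows is electronic energy at ωB97M-V/def2-TZVP on geometries from B3LYP-D3(BJ)/def2-SVP in the gas phase, with each barrier counted from the reactant at its lowest located minimum, wherever nothing else is named. In the calculation, going from the 4-bromophenyl member to the nitro member lowers the barrier in electronic energy above the reactant at its lowest located minimum at ωB97M-V/def2-TZVP//B3LYP-D3(BJ)/def2-SVP in the gas phase by 6.3 kcal/mol, from 42.5 kcal/mol to 36.2 kcal/mol.

Next come the transition states. By bond order is meant the Wiberg bond order in the IAO basis, by charge the IAO charge, at B3LYP-D3(BJ)/def2-SVP. The neighbour of the varied group, C1, is where sulfur arrives, and the incoming bond is the one to ask about next. How far has C1-S6 come at the transition state? The share of its change in bond order that C1-S6 has made at the transition state of the nitro member, 60%, is larger than that at the transition state of the 4-bromophenyl member, 51%. The same carbon gives up O4. What share of its change has C1-O4 made? The share of its change in bond order that C1-O4 has made at the transition state of the 4-bromophenyl member, 56%, is larger than that at the transition state of the nitro member, 49%. For the path as a whole, the transition state is central in both members. Where does the step end? The reaction energy in electronic energy between the reactant and the product, each at its lowest located minimum at ωB97M-V/def2-TZVP//B3LYP-D3(BJ)/def2-SVP in the gas phase for the 4-bromophenyl member, -13.8 kcal/mol, and that for the nitro member, -14.1 kcal/mol, are about the same.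

Charge remains, atom by atom at the transition state, beginning with the carbon that changes partners. The charge on C1 at the transition state of the 4-bromophenyl member, 0.16 e, and that at the transition state of the nitro member, 0.15 e, are about the same. The incoming sulfur comes next: the charge on S6 at the transition state of the 4-bromophenyl member, -0.04 e, is more negative than that at the transition state of the nitro member, 0.06 e. Then the departing oxygen: the charge on O4 at the transition state of the 4-bromophenyl member, -0.38 e, is more negative than that at the transition state of the nitro member, -0.34 e. Does the charge on O4 go along with the barrier in this pair? In this pair the lower barrier in electronic energy above the reactant at its lowest located minimum at ωB97M-V/def2-TZVP//B3LYP-D3(BJ)/def2-SVP in the gas phase goes with the less negative charge on O4 at the transition state.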